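The diene `Cl[C:1]1=[CH:6]C[CH:4]=[CH:5]1` is a five-membered ring of carbon atoms in which C1 carries the chlorine. C1 has C6 and C5 as its ring neighbours. The diene termini are C4 and C6, each bearing one hydrogen, and the ring methylene group links them. C6 is bonded directly to the chlorine-bearing C1, whereas C5 stands between C4 and C1. The aldehyde `FC(F)[CH:9]=[O:8]` offers the carbon-oxygen double bond C9-O8, and C9 carries a hydrogen and the difluoromethyl group.

Two bonds form on every path, one from C9 and one from O8, and the fork lies in which diene terminus takes which atom. On the meta paths C6-C9 and C4-O8 form, as drawn for the exo case in `Cl[C:1]1=[CH:6]C[CH:4]=[CH:5]1.FC(F)[CH:9]=[O:8]>>FC(F)[C@H:9]1[C@H:6]2C[C@H:4]([CH:5]=[C:1]2Cl)[O:8]1`. On the para paths C4-C9 and C6-O8 form, as drawn for the exo case in `Cl[C:1]1=[CH:6]C[CH:4]=[CH:5]1.FC(F)[CH:9]=[O:8]>>FC(F)[C@@H:9]1[C@@H:4]2C[C@@H:6]([C:1](Cl)=[CH:5]2)[O:8]1`. Each regiochemistry comes as an exo and an endo path, which makes four rival paths from the same two molecules. On all four, C1-C5 rises to a double bond, C6-C1 and C4-C5 drop to single bonds, and C9-O8 drops to a single bond.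

From the structures one would expect C9 to be the more electrophilic end of the carbonyl, with the fluorines adding to that. The forecaster reasoned that the bond to C9 would form ahead of the one to O8. Attack at C6 would leave a cation spread over C4, C5 and C1, with chlorine at a terminus of that fragment where its lone pairs should stabilise it best. Attack at C4 would spread the cation over C5, C1 and C6, and chlorine would stand at an unhelpful central position. The forecaster expected that both meta paths would lie below both para paths. The forecaster argued that fluorine lone pairs would repel the diene pi cloud on an endo path. The forecaster expected that exo would lie below endo within each regiochemistry.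

The setting, unless another is named: electronic energy, ωB97M-V/def2-TZVP//B3LYP-D3(BJ)/def2-SVP, the gas phase, with a barrier measured from the separated molecules. The blind forecast that the barriers would rise in the order the exo meta path, the endo meta path, the exo para path and the endo para path does not hold: in rising order of the barrier in electronic energy above the separated molecules at ωB97M-V/def2-TZVP//B3LYP-D3(BJ)/def2-SVP in the gas phase: the endo meta path, 12.6 kcal/mol, and the exo meta path, 13.4 kcal/mol, about the same; the endo para path, 14.6 kcal/mol; the exo para path, 16.3 kcal/mol.

Within the meta pair, the barrier in electronic energy above the separated molecules at ωB97M-V/def2-TZVP//B3LYP-D3(BJ)/def2-SVP in the gas phase of the exo meta path and that of the endo meta path lie 0.8 kcal/mol apart, which counts as about the same. The endo meta path and the exo meta path lie too close to name a winner. Across the two regiochemistries, the barrier in electronic energy above the separated molecules at ωB97M-V/def2-TZVP//B3LYP-D3(BJ)/def2-SVP in the gas phase of the endo para path lies 2.0 kcal/mol above that of the endo meta path. The series shows a range of 3.7 kcal/mol between the lowest and the highest value of the barrier in electronic energy above the separated molecules at ωB97M-V/def2-TZVP//B3LYP-D3(BJ)/def2-SVP in the gas phase in the series.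

At each transition state the reacting atoms form a ring of six atoms. By bond order is meant the Wiberg bond order in the IAO basis, by charge the IAO charge, at B3LYP-D3(BJ)/def2-SVP. The transition state is central in all four paths. The optimised exo meta structure has C6-C9 at 1.91 Å and C4-O8 at 2.23 Å at the transition state of the exo meta path. C6-C9 is further along than C4-O8 at the transition state of the exo meta path. Its endo partner has C6-C9 at 1.95 Å and C4-O8 at 2.15 Å at the transition state of the endo meta path, and C6-C9 is further along than C4-O8 at the transition state of the endo meta path.

On the para side the roles of the two termini are exchanged: C4 takes C9 and C6 takes O8. The endo saddle point has C4-C9 at 1.96 Å and C6-O8 at 2.11 Å at the transition state of the endo para path. At the transition state of the endo para path, C4-C9 is further along than C6-O8. The remaining structure has C4-C9 at 1.95 Å and C6-O8 at 2.16 Å at the transition state of the exo para path, and at the transition state of the exo para path, C6-O8 is less advanced than C4-C9.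

Charge is the next question, beginning with the oxygen. In rising order of the charge on O8 at the transition state: the exo meta path, -0.50 e; the endo meta path, -0.47 e, and the exo para path, -0.47 e, and the endo para path, -0.46 e, about the same. The terminus bonding to C9 on the meta paths carries a charge of -0.15 e on C6 at the transition state of the exo meta path and a charge of -0.15 e on C6 at the transition state of the endo meta path. Its counterpart on the para paths carries a charge of -0.12 e on C4 at the transition state of the endo para path and a charge of -0.13 e on C4 at the transition state of the exo para path.

The products come next. In rising order of the reaction energy in electronic energy between the separate, relaxed molecules of the two sides at ωB97M-V/def2-TZVP//B3LYP-D3(BJ)/def2-SVP in the gas phase: the endo meta path, -19.1 kcal/mol, and the exo meta path, -18.7 kcal/mol, and the endo para path, -18.6 kcal/mol, and the exo para path, -18.2 kcal/mol, about the same.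

A second set of barriers belongs to the same structures. The meta pair shows a 7.7 kcal/mol barrier in electronic energy above the separated molecules at B3LYP-D3(BJ)/def2-SVP in the gas phase on the exo meta path and a 7.8 kcal/mol barrier in electronic energy above the separated molecules at B3LYP-D3(BJ)/def2-SVP in the gas phase on the endo meta path. The para pair shows a 10.3 kcal/mol barrier in electronic energy above the separated molecules at B3LYP-D3(BJ)/def2-SVP in the gas phase on the endo para path and a 10.9 kcal/mol barrier in electronic energy above the separated molecules at B3LYP-D3(BJ)/def2-SVP in the gas phase on the exo para path.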